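Which groups sit at the reacting atoms in `COC(OC)[C:9]#[N+:3][S-:4].CS[CH:7]=[CH2:1]>>COC(OC)[C:9]1=[N:3][S:4][C@@H:7](SC)[CH2:1]1`? The step drawn here, read from left to right, is a 1,3-dipolar cycloaddition of a nitrile sulfide to an alkene.

The nitrile sulfide is `COC(OC)[C:9]#[N+:3][S-:4]`. Its reacting chain runs from C9 through N3 to S4. C9 is joined to N3 by a triple bond, N3 carries the formal positive charge and S4 the formal negative charge. The one substituent on this chain stands on C9: a dimethoxymethyl group, which is a carbon bearing one hydrogen and two methoxy groups. S4 is terminal and bears nothing beyond its bond to N3.

What does the alkene bring? It is `CS[CH:7]=[CH2:1]`, methyl vinyl sulfide. C7 is the substituted end of the double bond and bears one hydrogen and a methylthio group, bonded through its sulfur. C1 is a methylene end with two hydrogens.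

Which atoms join? Two bonds form, each linking an end of the chain to an end of the double bond. C9-C1 is the new bond at the carbon end of the chain, and S4-C7 is the new bond at the sulfur end. The methylene end of the alkene therefore goes to the carbon that bears the dimethoxymethyl group, and the carbon that bears the methylthio group goes to sulfur.

What becomes of the multiple bonds? C9-N3 drops from a triple to a double bond, and C1-C7 drops to a single bond.

What is new in the product, `COC(OC)[C:9]1=[N:3][S:4][C@@H:7](SC)[CH2:1]1`? It is neutral as drawn and holds a five-membered ring of C9, N3, S4, C7 and C1. C7 is now a stereocentre, drawn as one configuration, and bears hydrogen, the methylthio group and the ring sulfur.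

The geometries come from B3LYP-D3(BJ)/def2-SVP; the barriers, electronic energies in the gas phase, count from the complex of the two partners. From the separated molecules this step's barrier at B3LYP-D3(BJ)/def2-SVP reads 0.0 kcal/mol; they first bind to a complex 8.3 kcal/mol below them, and from that complex the barriers here are counted. The depth of the complex is no sharp number here: in a double-zeta basis close partners borrow each other's basis functions, and that lowers both the complex and the transition state by a few kcal/mol against the separated molecules.

This step's barrier reads 8.3 kcal/mol at B3LYP-D3(BJ)/def2-SVP and 9.8 kcal/mol at B3LYP-D3(BJ)/def2-TZVP, a move by +1.5 kcal/mol. Over 667 steps of the class, computed alike, that change has a median of +0.7 kcal/mol; its middle eight tenths run from +0.1 kcal/mol to +1.1 kcal/mol: this step lies over the upper end of that span. For a next step of this class computed alike: add the class's median to the barrier at B3LYP-D3(BJ)/def2-SVP and allow for 0.6 kcal/mol: in eight of ten or more of these steps the sum lay that near the barrier at B3LYP-D3(BJ)/def2-TZVP. For this step the sum did not come within the allowance: 9.0 kcal/mol, 0.8 kcal/mol from its barrier at B3LYP-D3(BJ)/def2-TZVP; with nothing added the two barriers lie 1.5 kcal/mol apart; this step is one of the 667 steps counted.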